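Bonds to make and break in `Br[C:5]1=[CH:4][C@H:7]2CC[C@@H:2]1[C:3]2=[O:6]>>[O+:6]#[C-:3].Br[C:5]1=[CH:2]CC[CH:7]=[CH:4]1`: C7-C3 breaks and C2-C3 breaks, and no new link between two atoms forms anywhere, so all that gets made here is bond order on links already drawn.

As drawn, from left to right, this step is a cheletropic loss of carbon monoxide from a cyclic ketone to a diene.

Going through the ketone `[O:6]=[C:3]1[C@H:2]2CC[C@@H:7]1[CH:4]=[C:5]2Br` atom by atom. C3 is the carbonyl carbon, double-bonded to O6, and its only other neighbours are C2 and C7. C2 and C7 are the bridgeheads, so C3 is a bridge of one carbon between them. Two other paths link the same bridgeheads: one runs through two methylene groups, the other through C5 and C4, which hold the ring double bond. The skeleton is bicyclic: the two two-carbon bridges and the bridgeheads make up a six-membered ring, and the carbonyl carbon spans that ring.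

Now what sits on the reacting atoms. C5 carries the bromine and no hydrogen. C4 carries one hydrogen. C2 carries one hydrogen and one methylene group, and C7 carries the same pair. C3 carries nothing beyond its oxygen. C2 has the bromine-bearing C5 as a neighbour, while C7 has C4, so the two breaking bonds have different surroundings as drawn: there is one atom between the bromine and C2, and two atoms between the bromine and C7. Both bridgeheads are drawn as stereocentres in the ketone.

On the product side, C3 and O6 leave as carbon monoxide, `[C-:3]#[O+:6]`, drawn with a negative charge on C3 and a positive charge on O6. The other product is the diene `Br[C:5]1=[CH:2]CC[CH:7]=[CH:4]1`, a six-membered ring with no bridge left. Its double bonds lie between C5 and C2 and between C7 and C4, with a single bond joining C4 and C5. The bromine stays on C5, an inner carbon of the diene, and the two methylene groups stay where they were, between C2 and C7.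

So the full account of the step: C7-C3 breaks, C2-C3 breaks, C7-C4 rises to a double bond, C5-C2 rises to a double bond, C3-O6 rises to a triple bond, and C4-C5 drops to a single bond.

A bond's progress is the share made of its change in Wiberg bond order from end to end of the path; the energies, electronic, in the gas phase, at B3LYP-D3(BJ)/def2-SVP, count from the minimum at the reactant end of the path.

This step's barrier is 33.3 kcal/mol and its reaction energy +6.5 kcal/mol.

At the saddle point C7-C3 measures 2.12 Å (bond order 0.39) and C2-C3 measures 2.08 Å (bond order 0.41).

There the two breaking bonds have come 56% of their way on the mean; in its class, 333 steps computed alike, the median is 58% and eight of ten lie between 56% and 60%: this step lies at the lower edge of that span, within a point of its end.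

Up to a reaction energy of +28.4 kcal/mol, their median, these steps make up the less uphill half, with saddle points at a median of 57%; the other half at 58%: within a point of each other: in this class the two halves do not part; this step is of the less uphill half.

Three classes, computed alike and ordered by their median reaction energies, each with that median and, behind it, the median of how far the bonds have come at its saddle points: a 1,3-dipolar cycloaddition of an azomethine ylide to an alkyne, 123 steps: -67.2 kcal/mol, 21%; a 1,3-dipolar cycloaddition of an azide to an alkene, 434 steps: -21.0 kcal/mol, 35%; this step's class, 333 steps: +28.4 kcal/mol, 58%.

In this step's class the bonds have come within 2 points of the class's median in eight of ten or more of the steps: so much to allow for on a next step of the class.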